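`Clc1ccc([C@@H:4]2[CH:1]=[CH:8][O:2]2)cc1`

Which bonds have to be made and broken between O2, C4, C1 and C8 in `Clc1ccc([C@@H:4]2[CH:1]=[CH:8][O:2]2)cc1>>Clc1ccc(/[CH:4]=[CH:1]/[CH:8]=[O:2])cc1`?

The step drawn here, read from left to right, is a four-electron ring opening of a 2H-oxete.

What does the reactant hold? It holds a four-membered ring of three carbons and one oxygen. Going round the ring, the atoms are C4, C1, C8 and O2. C1 and C8 share the ring's double bond, and each of them bears one hydrogen. O2 is joined by single bonds to C8 and to C4.

What sits on C4? C4 is the saturated carbon of the ring and a stereocentre. Beyond its two ring bonds, to C1 and to O2, it bears one hydrogen and a benzene ring. That benzene ring carries chlorine at the para position. The benzene ring and its chlorine stand outside the bonds that change.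

Which bond is lost? O2-C4 breaks. This is the one bond of the ring that breaks, and it opens the ring between the oxygen and the carbon that bears the benzene ring. No bond forms between atoms that were apart in the reactant, and each hydrogen stays on its carbon.

What happens to the other three ring bonds? Each changes its order. O2-C8 rises to a double bond. C1-C4 rises to a double bond. C8-C1 drops to a single bond.

What is new in the product? The four atoms now form an open chain, an unsaturated aldehyde. C8 bears its hydrogen and a double bond to O2, which makes it the aldehyde carbon. The new double bond C1-C4 is drawn trans, with the benzene ring and the aldehyde group on opposite sides, and C4 is a stereocentre no longer.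

Counted from the reactant at its lowest located minimum; in this class one molecule passes through the saddle point; all at B3LYP-D3(BJ)/def2-SVP, geometries and harmonic frequencies too, as an ideal gas at 298.15 K and 1 atm.

Added here are the changes in zero-point energy and thermal enthalpy and the entropy term, which is minus the temperature times the change in entropy.

16.3 kcal/mol in electronic energy, 15.8 kcal/mol in free energy: a correction of -0.5 kcal/mol.

In the 212 reactions counted for this class the median correction is -1.9 kcal/mol, four in five from -2.6 kcal/mol to -1.0 kcal/mol; here it lies over that range.

What to try on a further reaction of the class: take off 1.9 kcal/mol, allow a margin of 0.9 kcal/mol; at least four cases in five stayed inside that.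

Here: 16.3 kcal/mol less 1.9 kcal/mol leaves 14.4 kcal/mol, against 15.8 kcal/mol computed: 1.4 kcal/mol apart, outside the margin.

How often such an estimate holds was counted on some computed cases of the class; for further cases it may hold less often.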